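Bonds made and broken in `[N-:2]=[N+:8]=[O:3].COC(=O)C[C:5]#[CH:6]>>COC(=O)C[c:5]1[n:2][n:8][o:3][cH:6]1`: O3-C6 and N2-C5 form, none breaks. The step drawn here, read from left to right, is a 1,3-dipolar cycloaddition of nitrous oxide to an alkyne. Nitrous oxide, `[N-:2]=[N+:8]=[O:3]`, is a chain of three atoms: N2 at one end with a formal negative charge, N8 in the middle with a formal positive charge, O3 at the other end, and a double bond drawn on each side of N8. The alkyne `[CH:6]#[C:5]CC(=O)OC` is also a methyl ester. C6 is the alkyne end and carries one hydrogen. C5 is the inner alkyne carbon and carries a methylene group, whose other bond goes to the carbonyl carbon of the ester group. The product `COC(=O)C[c:5]1[cH:6][o:3][n:8][n:2]1` has a five-membered ring, running C5, N2, N8, O3, C6 and back to C5, and its drawing has no formal charges on N2 or N8. C6-C5, a triple bond in the alkyne, is a ring bond in the product. O3-N8 and N8-N2 are ring bonds there too. The geometries are those optimised in the gas phase, and a solvent model enters by single-point energies on them; as its zero a barrier has the separated molecules; every barrier here is an electronic energy at B3LYP-D3(BJ)/def2-SVP. This step's barrier stands at 25.9 kcal/mol in a conductor-like polarizable continuum model of acetonitrile and at 24.7 kcal/mol in the SMD (solvation model based on density) continuum model of acetonitrile: the change of model shifts the barrier by -1.2 kcal/mol. In the class as counted, 99 steps, the shifts centre on a median of -1.1 kcal/mol, with eight of ten inside -1.2 kcal/mol to -0.7 kcal/mol; this step belongs to those counted and lies at the lower edge of that span. For a further step that belongs to this class, the barrier in the conductor-like model of acetonitrile less 1.1 kcal/mol serves as the estimate of the one in the SMD model of acetonitrile; that estimate has a margin of 0.4 kcal/mol (so far does the span reach from its median); the margin tells how well the one model's barrier can stand in for the other's, nothing on either model's accuracy. Taking this step as the case, 25.9 kcal/mol less 1.1 kcal/mol is 24.8 kcal/mol; the barrier computed in the SMD model of acetonitrile is 24.7 kcal/mol, a distance of 0.1 kcal/mol, inside the margin; had nothing been taken off, 1.2 kcal/mol would lie between the two.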